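In the diazo compound `c1ccc([CH:1]=[N+:8]=[N-:7])cc1`, C1 carries a phenyl ring and one hydrogen, and the chain runs from C1 through N8, with its formal positive charge, to N7, with its formal negative charge. In the alkyne `C[C:4]#[C:2]C`, C2 and C4 each carry a methyl group, and the two ends of the triple bond are alike as drawn.

What becomes of these atoms? The step as drawn is `c1ccc([CH:1]=[N+:8]=[N-:7])cc1.C[C:4]#[C:2]C>>C[C:4]1=[C:2](C)[N:7]=[N:8][C@@H:1]1c1ccccc1`. Two bonds form, C1-C4 and N7-C2, and they close a ring of five atoms: C1, C4, C2, N7 and N8. C1-N8 drops to a single bond. C4-C2 is drawn triple on the left and double on the right. C1 keeps its phenyl ring and its hydrogen, and the methyl groups stay on C2 and C4. The step drawn here, read from left to right, is a 1,3-dipolar cycloaddition of a diazo compound to an alkyne.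

Where were the structures found? The saddle point and the minima on both sides were optimised at B3LYP-D3(BJ)/def2-SVP.

How high is the saddle point on that level's own terms, and what energy separates the two sides of the step? What follows is electronic energy at B3LYP-D3(BJ)/def2-SVP in the gas phase, with each barrier counted from the separated molecules, wherever nothing else is named. The calculation gives a barrier of 15.7 kcal/mol in electronic energy above the separated molecules at B3LYP-D3(BJ)/def2-SVP in the gas phase. For the two sides of the step, it has a reaction energy that comes to -48.0 kcal/mol in electronic energy between the separate, relaxed molecules of the two sides at B3LYP-D3(BJ)/def2-SVP in the gas phase.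

What does another basis set give on those structures? The next level enters as a single point, and it yields a barrier of 13.8 kcal/mol in electronic energy above the separated molecules at B3LYP-D3(BJ)/6-31G(d)//B3LYP-D3(BJ)/def2-SVP in the gas phase. The two sides of the step now stand at a reaction energy that comes to -52.3 kcal/mol in electronic energy between the separate, relaxed molecules of the two sides at B3LYP-D3(BJ)/6-31G(d)//B3LYP-D3(BJ)/def2-SVP in the gas phase. Going from B3LYP-D3(BJ)/def2-SVP to B3LYP-D3(BJ)/6-31G(d)//B3LYP-D3(BJ)/def2-SVP, in electronic energy in the gas phase, lowers the barrier, counted from the separated molecules, by 1.9 kcal/mol.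

And a level with a functional and a basis set of its own? Again as a single point on the structures already optimised, the saddle point comes out with a barrier of 19.3 kcal/mol in electronic energy above the separated molecules at ωB97X-D/6-311+G(d,p)//B3LYP-D3(BJ)/def2-SVP in the gas phase. The two sides of the step are separated by a reaction energy that comes to -53.4 kcal/mol in electronic energy between the separate, relaxed molecules of the two sides at ωB97X-D/6-311+G(d,p)//B3LYP-D3(BJ)/def2-SVP in the gas phase. Going from B3LYP-D3(BJ)/def2-SVP to ωB97X-D/6-311+G(d,p)//B3LYP-D3(BJ)/def2-SVP, in electronic energy in the gas phase, raises the barrier, counted from the separated molecules, by 3.6 kcal/mol.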